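I begin at the reactant end of the path. Every bond there stands as drawn. The step on the page is `C/[C:6]([N:2]=[N+:3]=[N-:1])=[N:5]\c1ccccc1F>>C[c:6]1[n:2][n:3][n:1][n:5]1-c1ccccc1F`.

The step drawn here, read from left to right, is an azide-tetrazole ring closure.

I read the left side atom by atom. C6 carries a methyl group. C6 is double-bonded to N5. N5 carries a benzene ring, and that ring has a fluorine on the carbon next to the point of attachment. C6 also holds N2, the inner atom of a chain of three nitrogens: N2, N3, N1. N3 bears a formal plus charge. N1 bears a formal minus charge. N1 has one neighbour, N3. N5 has two neighbours, C6 and the ring carbon. The left side has one ring, the benzene ring.

Now the right side. The product as drawn holds two rings, the benzene ring and a new five-membered ring. Going round the new ring I meet C6, N2, N3, N1, N5, and then C6 again. The methyl group is still on C6. The fluorinated ring is still on N5. N1 now has two neighbours, N3 and N5.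

So one bond must form: N5-N1. No bond is lost as drawn, since every neighbour on the left is still a neighbour on the right. With the new ring in its Kekulé form, three further bonds belong to the change: C6-N2, N5-C6 and N2-N3.

That leaves the open questions. How high does the path go? Where on it does the transition state lie? How many stages does the path run in? How does the product end stand against the reactant end?

I fix my terms now. Barriers are counted from the minimum at the reactant end of the path; unless something else is named they are given in electronic energy, in the gas phase, at B3LYP-D3(BJ)/def2-SVP. By bond order is meant the Wiberg bond order in the IAO basis.

I take one point on the climb. The thing to look at there is the distance between N5 and N1, the two atoms of the new bond. 25% into the stretch of the path in which the bonds change, the electronic energy at B3LYP-D3(BJ)/def2-SVP in the gas phase stands at 14.2 kcal/mol above the minimum at the reactant end of the path; N5-N1 is 2.25 Å long (bond order 0.26).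

Now I look for the top of the path. Where does it come? The transition state comes at 33% of the stretch of the path in which the bonds change. Judged by how far the bond changes have come, the transition state is early.

I want the shape of the whole path too. How many stages are there? The path runs in one stage.

How high is the top? The calculation gives a barrier in electronic energy above the minimum at the reactant end of the path at B3LYP-D3(BJ)/def2-SVP in the gas phase that comes to 14.4 kcal/mol. Right beside it stands a barrier in electronic energy above the minimum at the reactant end of the path at ωB97M-V/def2-TZVP//B3LYP-D3(BJ)/def2-SVP in the gas phase that comes to 15.2 kcal/mol.

I go on past the top and stay with the new bond. Where on the stretch does it reach its midpoint? N5-N1 is half changed at 59% of the stretch of the path in which the bonds change.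

One more look at the same two atoms, now at the close of the stretch. 100% into the stretch of the path in which the bonds change, the electronic energy at B3LYP-D3(BJ)/def2-SVP in the gas phase stands at 5.4 kcal/mol below the minimum at the reactant end of the path; N5-N1 is 1.42 Å long (bond order 1.11). At 100% of that stretch the path is not yet at its end: the energy there lies 4.9 kcal/mol above the minimum at the product end of the path. The whole step carries a reaction energy of -10.3 kcal/mol in electronic energy between the minima at the two ends of the path at B3LYP-D3(BJ)/def2-SVP in the gas phase.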